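As drawn in `CC[S:7]([CH2:4][CH3:3])=[N:1]C(=O)COC(C)=O>>[CH2:3]=[CH2:4].CC[S:7][NH:1]C(=O)COC(C)=O`, sulfur S7 carries two ethyl groups and a double bond to N1, and N1 carries an acyl group. As drawn, from left to right, this step is a syn elimination of a sulfilimine over five centres, the nitrogen taking the beta hydrogen, giving an alkene and a sulfenamide. In the reactant `CC[S:7]([CH2:4][CH3:3])=[N:1]C(=O)COC(C)=O`, one of the two ethyl groups takes part in the bond changes: its carbon C4 is bonded to S7, and its terminal carbon C3 bears H3. The carbonyl carbon of the acyl group is bonded directly to N1, and the methylene group beyond it links that carbon to the oxygen of an acetate ester. H3 passes from C3 to N1, so H3-C3 breaks and H3-N1 forms. C4-S7 breaks as well, and C3-C4 rises to a double bond. These two carbons make up the ethene `[CH2:3]=[CH2:4]`. The second product is the sulfenamide `CC[S:7][NH:1]C(=O)COC(C)=O`, in which S7 bears the other ethyl group and N1 bears the former H3 and the acyl group. The sulfur-nitrogen bond is drawn double in the reactant and single in the sulfenamide. One level serves throughout, B3LYP-D3(BJ)/def2-SVP, and the energies are electronic; barriers are heights above the reactant at its lowest located minimum; no structure was relaxed in a solvent model: each such model acts on the gas-phase geometries as they are. This step has a barrier of 25.3 kcal/mol in the gas phase and one of 27.6 kcal/mol in a conductor-like polarizable continuum model of toluene, and the shift is +2.3 kcal/mol. Looking at all 95 counted steps of this class, the same change of medium shifts the barrier by +1.9 kcal/mol in the median, and by +0.7 kcal/mol to +2.5 kcal/mol in eight of ten; this step belongs to those counted and lies within that span. Should a further step of the class come up, add 1.9 kcal/mol to its barrier in the gas phase to estimate the one in the conductor-like model of toluene, the margin being 1.2 kcal/mol, the span's greatest distance from the median; that margin is on the change of medium alone; with 1.2 kcal/mol of margin on 1.9 kcal/mol, eight cases of ten share the sign of the shift, while its size runs from +0.7 kcal/mol to +2.5 kcal/mol: which way is settled, how far is not. For the step at hand, 25.3 kcal/mol plus 1.9 kcal/mol gives 27.2 kcal/mol; the calculation in the conductor-like model of toluene gives 27.6 kcal/mol; the two lie 0.4 kcal/mol apart, inside the margin; with nothing added the gap would be 2.3 kcal/mol. This step's gas-phase barrier is better taken from ωB97M-V/def2-TZVP, which on the same geometries gives 36.5 kcal/mol.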